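The isopropyl member is `CC(C)[C:2](=[CH2:7])[CH2:5][B-:4](F)(F)[N+:8](C)=[CH2:9]>>CC(C)[C:2]([CH2:7][CH2:9][N:8](C)[B:4](F)F)=[CH2:5]`, and the 2-furyl member is `C[N+:8]([B-:4](F)(F)[CH2:5][C:2](c1ccco1)=[CH2:7])=[CH2:9]>>C[N:8]([B:4](F)F)[CH2:9][CH2:7][C:2](c1ccco1)=[CH2:5]`. One class holds both reactions shown: taken from left to right as drawn, either one is a transfer of the allyl group from boron to the imine carbon within the adduct of an allylborane with an imine, over a ring of six, giving an aminoborane.

The single change between the two structures is the group on C2: the isopropyl member carries an isopropyl group there, the 2-furyl member a 2-furyl group. The left-hand side of each reaction is the adduct, one molecule with formal charges on two neighbouring atoms: a negative charge on B4, which bears two fluorines, and a positive charge on N8, which bears a methyl group and a double bond to the methylene carbon C9. B4 is also bonded to C5, and C5 to C2, which has a double bond to the methylene carbon C7. The right-hand side of each reaction is the aminoborane, a molecule without formal charges. Its new bond is C7-C9, and C5-B4 is gone. C2-C5 rises to a double bond, C7-C2 drops to a single bond, and N8-C9 drops to a single bond. On both sides the changed group is bonded to C2, an atom whose bonds change, and C2 stands next to C5 and C7, the carbons of the bond that breaks and the bond that forms.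

For both members the reaction energy is taken between the reactant and the product, each at its lowest located minimum, right-hand side less left-hand side; neither the level nor the medium changes: each number is a reaction energy at B3LYP-D3(BJ)/def2-SVP in the gas phase; two reaction energies within 1.0 kcal/mol of each other are too close to call; otherwise the more negative one is named as the lower; reactants and products keep the structures optimised at B3LYP-D3(BJ)/def2-SVP, where their harmonic frequencies are computed as well; in the free energies the temperature is 298.15 K and each molecule is an ideal gas at 1 atm. In electronic energy, -24.0 kcal/mol is computed as the reaction energy of the isopropyl member, -23.4 kcal/mol as that of the 2-furyl member: a difference of 0.6 kcal/mol, too close to call. The isopropyl member has a reaction energy of -22.6 kcal/mol in free energy, the 2-furyl member one of -21.2 kcal/mol: the isopropyl member is lower in reaction energy by 1.4 kcal/mol. On paper, the 2-furyl member's reaction forwards and the isopropyl member's backwards add up to an exchange, whose energy is the 2-furyl member's reaction energy less the isopropyl member's. The shifts from electronic energy to free energy are +1.4 kcal/mol (the isopropyl member) and +2.2 kcal/mol (the 2-furyl member); the difference between the two changes by 0.8 kcal/mol, from +0.6 kcal/mol to +1.4 kcal/mol. In this class, where 182 pairs of 134 reactions are counted, by size, reaction energies shift by 1.7 kcal/mol in the median and differences change by 0.5 kcal/mol; eight in ten differences change by no more than 0.9 kcal/mol; for the 102 pairs that can be ranked in electronic energy, the ranking in free energy is the same in 87, reversed in none and too close to call in 15; the pairs counted for the class include this pair. In the case of one more pair from this class, no correction is applied: the difference in electronic energy is taken over in free energy, and eight times out of ten that misses by 0.9 kcal/mol or less; the lower member stays the lower in 87 of 102 pairs that can be ranked; one reaction energy alone shifts by 1.7 kcal/mol in the median, at least double the 0.5 kcal/mol of a difference; whether the harmonic treatment is right in itself, these counts do not say. This pair's own difference changes by 0.8 kcal/mol between the two settings, within the rule's 0.9 kcal/mol; and a ranking is possible in free energy (the isopropyl member lower) but not in electronic energy.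

How often such an estimate holds was counted on some computed cases of the class; for further cases it may hold less often.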